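Student: In `[H]/N=C(/C)CNN`, which bonds have to change for it to split into two pieces, and how does the path between them run?

Start with what the drawing shows. Here is the labelled reaction: `[H]/N=[C:9](/C)[CH2:4][NH:8][NH2:3]>>[H]/[N:3]=[NH+:8]/[CH2-:4].[H]/N=[CH:9]/C`. C9 is the imine carbon; it carries a methyl group, the doubly bonded imine nitrogen, and the methylene carbon C4. C4 is joined on its other side to N8, and N8 is joined to the terminal nitrogen N3, which bears H3. On the product side one fragment is `[H]/N=[CH:9]/C`, and the other is `[H]/[N:3]=[NH+:8]/[CH2-:4]`, drawn with a positive formal charge on N8 and a negative one on C4. Three bonds change as drawn. C9-H3 forms. C4-C9 breaks. N3-H3 breaks. Count the atoms that take part, H3, N3, N8, C4 and C9, and you find a ring of five.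

What would one expect with nothing but these drawings? The forecaster reasoned that the charge-separated fragment would lie high in energy in the gas phase, and it reasoned that such a product should pull the transition state to the late side. The forecaster argued that H3 would start to leave N3 and that C9 would accept it only as the carbon-carbon bond lengthened. From this the forecaster concluded that N3-H3 would change before C9-H3. The forecaster pictured two stages around a single saddle point, with hydrogen migration expected to come first and separation of the fragments expected to come second. For the barrier the forecaster thought that the small ring, the unstabilised fragment and the carbon-carbon bond to be cleaved should each add to the cost.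

Now follow the path. Two conventions are needed. For the energies: unless something else is named, an energy here is an electronic energy at B3LYP-D3(BJ)/def2-SVP in the gas phase, and a barrier is counted from the minimum at the reactant end of the path. For the bonds: by bond order is meant the Wiberg bond order in the IAO basis, by charge the IAO charge.

Look at the top of the path, and in particular at where H3 stands between N3 and C9 and at the distance between C4 and C9. The calculation gives that at 48% of the stretch of the path in which the bonds change the electronic energy at B3LYP-D3(BJ)/def2-SVP in the gas phase is 62.1 kcal/mol above the minimum at the reactant end of the path, with C9-H3 at 1.33 Å (bond order 0.52), C4-C9 at 2.14 Å (0.41), N3-H3 at 1.39 Å (0.41). On where that lies: the blind forecast that the transition state would be late does not hold: judged by how far the bond changes have come, the transition state is central.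

What about the sequence of the two bonds to H3? On that question, the forecast that N3-H3 would change before C9-H3 along the path stays open: the calculation does not settle it. On the shape of the path, the forecast that the path would run in two stages does not hold: along the path the bonds change in one stage.

Next, go to the product end of the stretch and look at the same three bonds again, asking whether the former H3 now belongs to C9 and how wide the gap between C4 and C9 is. There the calculation gives that at 99% of the stretch of the path in which the bonds change the electronic energy at B3LYP-D3(BJ)/def2-SVP in the gas phase is 41.6 kcal/mol above the minimum at the reactant end of the path, with C9-H3 at 1.11 Å (bond order 0.87), C4-C9 at 2.66 Å (0.04), N3-H3 at 1.95 Å (0.06).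

That leaves the height of the climb. From the geometry level the calculation gives a 62.1 kcal/mol barrier in electronic energy above the minimum at the reactant end of the path at B3LYP-D3(BJ)/def2-SVP in the gas phase. Energies on the same geometries from the second method give a 70.2 kcal/mol barrier in electronic energy above the minimum at the reactant end of the path at ωB97M-V/def2-TZVP//B3LYP-D3(BJ)/def2-SVP in the gas phase. On the height, the blind forecast of 55.0 kcal/mol for the barrier in electronic energy above the minimum at the reactant end of the path at B3LYP-D3(BJ)/def2-SVP in the gas phase came out 7.1 kcal/mol too low.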